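`[H]/N=[C:1]1\[CH:3]([CH:8]=C)[C:5]1(C)N`

The three-membered ring of the starting material is made of C1, C3 and C5. C1 carries the imine as an exocyclic double bond to nitrogen. C3 carries one hydrogen and a vinyl group, joined through C8. C5 carries a methyl group and an amino group. The reaction as drawn is `[H]/N=[C:1]1\[CH:3]([CH:8]=C)[C:5]1(C)N>>[H]/N=[C:1]([CH:8]=C)/[CH:3]=[C:5](\C)N`. The vinyl group moves from C3 to C1: C1-C8 forms, C1-C5 and C3-C8 break, and C5-C3 rises to a double bond.

From the structures the forecaster mistook C1-C5, with the amino group on C5 pushing and the imine on C1 pulling, for the weakest bond of the ring, which in such a cyclopropanimine is C5-C3, opposite the imine carbon. On the forecaster's view, stretching C1-C5 should put positive character on C5 and negative character on C1. The forecaster reasoned that C1-C5 would lengthen while the vinyl group stayed untouched on C3. Once the ring had loosened, the vinyl group should migrate to C1. The forecaster argued that this shift would need the ring well opened, so C3-C8 would change only after C1-C5. One transition state would then carry two recognisable stages, ring opening and then the shift. The forecaster judged that the substituents would make ring opening far easier than in a bare three-membered ring, but that the shift would still cost something. The forecaster concluded that the product would be much more stable, and that the transition state would sit around the middle of the path.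

Now for the path itself: the level is B3LYP-D3(BJ)/def2-SVP in the gas phase and the energies are given in electronic energy, unless something else is named; a barrier is counted from the minimum at the reactant end of the path. By bond order is meant the Wiberg bond order in the IAO basis.

C8 is the atom to watch on the climb: at 26% of the stretch of the path in which the bonds change the electronic energy at B3LYP-D3(BJ)/def2-SVP in the gas phase is 64.5 kcal/mol above the minimum at the reactant end of the path, with C1-C8 at 1.76 Å (bond order 0.38), C1-C5 at 1.54 Å (0.83), C3-C8 at 1.71 Å (0.77).

Where does the transition state lie? The transition state lies at 40% of the stretch of the path in which the bonds change. The blind forecast that the transition state would be central holds: the three forming and breaking bonds have made 52% of their change in bond order at the transition state, on average: by that measure (under 40% early, over 60% late) it is central; where it lies on the way, in per cent of the stretch, is another measure.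

How high is that saddle point? On the same geometry, the second functional gives a barrier of 82.6 kcal/mol in electronic energy above the minimum at the reactant end of the path at ωB97M-V/def2-TZVP//B3LYP-D3(BJ)/def2-SVP in the gas phase. The path itself has a barrier of 81.0 kcal/mol in electronic energy above the minimum at the reactant end of the path at B3LYP-D3(BJ)/def2-SVP in the gas phase. The blind forecast of 29.0 kcal/mol for the barrier in electronic energy above the minimum at the reactant end of the path at B3LYP-D3(BJ)/def2-SVP in the gas phase was 52.0 kcal/mol too low.

Do the bonds change together or one after the other? Along the path C1-C5 lags behind C1-C8. As for the sequence of the two breaking bonds, the blind forecast that C1-C5 would change before C3-C8 along the path has the numbers leaning against it: they put C3-C8 ahead, though not by enough on every measure for a firm call. The forecast that the path would run in two stages does not hold: the path has a single stage.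

Beyond the transition state, C1-C5 and C3-C8 are the bonds to look at: at 76% of the stretch of the path in which the bonds change the electronic energy at B3LYP-D3(BJ)/def2-SVP in the gas phase is 30.4 kcal/mol above the minimum at the reactant end of the path, with C1-C8 at 1.48 Å (bond order 0.97), C1-C5 at 2.07 Å (0.15), C3-C8 at 2.27 Å (0.05).

At 76% of that stretch the path is not yet at its end: the energy there lies 62.7 kcal/mol above the minimum at the product end of the path. The step has a -32.3 kcal/mol reaction energy in electronic energy between the minima at the two ends of the path at B3LYP-D3(BJ)/def2-SVP in the gas phase.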